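`C[C:7]#[N+:2][CH2-:6].CC(C)(C)[C:5]#[CH:9]>>CC(C)(C)[C:5]1=[CH:9][CH2:6][N:2]=[C:7]1C`

`C[C:7]#[N+:2][CH2-:6].c1ccc([C:5]#[CH:9])nc1>>C[C:7]1=[N:2][CH2:6][CH:9]=[C:5]1c1ccccn1`

The two reactions shown share their class: either one, taken from left to right as drawn, is a 1,3-dipolar cycloaddition of a nitrile ylide to an alkyne.

One group separates the two reactions: C5 of the alkyne carries a tert-butyl group in the tert-butyl member and a 2-pyridyl group, attached through the ring carbon beside the pyridine nitrogen, in the 2-pyridyl member. The left-hand side of each member holds two separate molecules. One is the nitrile ylide, a chain of C7, N2 and C6 with a carbon-nitrogen triple bond, a methyl group on C7, a positive formal charge on N2 and a negative formal charge on the methylene end C6. The other is a terminal alkyne with the triple bond C5-C9 and a hydrogen on C9. The right-hand side of each member holds a single molecule with a five-membered ring of C5, C9, C6, N2 and C7. Two bonds are new there, C7-C5 and C6-C9. No connection between two atoms is gone, and both formal charges have disappeared. C5-C9 is drawn as a double bond, and the carbon-nitrogen triple bond of the ylide is drawn as a double bond. The changed group sits directly on C5 on both sides, on an alkyne carbon on the left and on a ring carbon on the right, so it stands on an atom of the new bond C7-C5.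

One definition serves both members: right-hand side less left-hand side, taken between the separate, relaxed molecules of the two sides; at neither level is a structure relaxed again: reactants and products stand as optimised at B3LYP-D3(BJ)/def2-SVP; what is compared throughout is the electronic reaction energy in the gas phase; lower means more negative or less positive, and a lower member is named only where the two differ by more than 1.0 kcal/mol.

The tert-butyl member has a reaction energy of -91.0 kcal/mol at B3LYP-D3(BJ)/def2-SVP, the 2-pyridyl member one of -96.1 kcal/mol; the 2-pyridyl member's reaction energy is the lower of the two, by 5.1 kcal/mol.

The tert-butyl member's reaction energy at ωB97M-V/def2-TZVP amounts to -94.3 kcal/mol, the 2-pyridyl member's to -99.1 kcal/mol: the 2-pyridyl member is lower in reaction energy by 4.8 kcal/mol.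

The 2-pyridyl member's reaction energy less the tert-butyl member's equals the energy of an exchange on paper, in which the 2-pyridyl member's reaction runs forwards and the tert-butyl member's backwards.

From B3LYP-D3(BJ)/def2-SVP to ωB97M-V/def2-TZVP, -3.3 kcal/mol is the shift of the tert-butyl member's reaction energy and -3.0 kcal/mol that of the 2-pyridyl member's; the difference between the two changes by 0.3 kcal/mol, from -5.1 kcal/mol to -4.8 kcal/mol.

The count for this class covers 330 pairs built from 305 reactions: a reaction energy shifts by 2.9 kcal/mol in the median, a difference by 0.4 kcal/mol (sizes only); eight in ten differences change by 0.7 kcal/mol at most; 193 pairs can be ranked at B3LYP-D3(BJ)/def2-SVP, and at ωB97M-V/def2-TZVP the ranking is unchanged in 174, reversed in none and lost, as too close, in 19; this pair was itself counted for the class.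

Looking ahead to the next pair of this class, take the difference at ωB97M-V/def2-TZVP to be its value at B3LYP-D3(BJ)/def2-SVP: within 0.7 kcal/mol of that value eight times out of ten; the lower member stays the lower in 174 of 193 pairs that can be ranked; a difference changes by 0.4 kcal/mol in the median, a reaction energy on its own shifts by 2.9 kcal/mol: at least twice as much; what is measured is the change of level, not the error of either level.

For this pair the rule is off by 0.3 kcal/mol, a miss within the 0.7 kcal/mol that covers eight pairs in ten; and the 2-pyridyl member keeps the lower reaction energy from B3LYP-D3(BJ)/def2-SVP to ωB97M-V/def2-TZVP.

How often such an estimate holds was counted on some computed cases of the class; for further cases it may hold less often.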